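Which bonds change when this azide reacts with this alkene, and how high is the barrier on the way?

Let us take this slowly and begin at the reactant end of the path, with each molecule exactly as drawn on the left of this step: `C=CC[N:7]=[N+:8]=[N-:1].CO/[CH:9]=[CH:4]/C>>C=CC[N:7]1[N:8]=[N:1][C@@H:4](C)[C@@H:9]1OC`. As drawn, from left to right, this step is a 1,3-dipolar cycloaddition of an azide to an alkene.

Take the azide on its own, `C=CC[N:7]=[N+:8]=[N-:1]`. Its three nitrogens form a chain. N7 carries a three-carbon group with a terminal double bond, N7 is joined to N8, and N8 is joined to N1, the outer nitrogen of the chain. N8 bears the formal plus charge and N1 the formal minus charge. Now the alkene, `CO/[CH:9]=[CH:4]/C`. Its double bond joins C9 and C4; C9 carries the methoxy group and C4 the methyl group.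

On the right of the step stands `C=CC[N:7]1[N:8]=[N:1][C@@H:4](C)[C@@H:9]1OC`, and there you can count a ring of five atoms: N7, N8, N1, C4 and C9. Read the two sides against each other, atom by atom, and you see that two bonds form, N7-C9 and N1-C4. N7-N8 drops to a single bond, and C9-C4 drops to a single bond. The three-carbon group on N7 is drawn alike on both sides, with its terminal double bond in place.

That settles the drawing, and we can now walk along the path and ask our questions as we go. For everything that comes next, the setting, unless another is named: electronic energy, B3LYP-D3(BJ)/def2-SVP, the gas phase, with a barrier measured from the complex of the two partners. Bond orders are Wiberg bond orders in the IAO basis.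

Look at the two pairs of atoms that have to join, N7 with C9 and N1 with C4. Once 26% of the stretch of the path in which the bonds change lies behind, the electronic energy at B3LYP-D3(BJ)/def2-SVP in the gas phase has come to 19.1 kcal/mol above the complex of the two partners; N7-C9 measures 2.34 Å (bond order 0.16), N1-C4 measures 2.25 Å (0.23).

Where does the transition state lie? The transition state is reached at 39% of the stretch of the path in which the bonds change.

How high does it stand? The calculation gives a 20.7 kcal/mol barrier at B3LYP-D3(BJ)/def2-SVP in the gas phase, in electronic energy, above the complex of the two partners, and right beside it stands a 25.4 kcal/mol barrier at ωB97M-V/def2-TZVP//B3LYP-D3(BJ)/def2-SVP in the gas phase, in electronic energy, above the complex of the two partners.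

Is this transition state early or late? Early or late is judged here by the bond orders: on average the two forming bonds have come 34% of their way at the transition state (early under 40%, late over 60%), which makes it early; the place on the way, in per cent of the stretch, is a second measure. The path runs in one stage.

Now look again at N7-C9 and N1-C4. Once 49% of the stretch of the path in which the bonds change lies behind, the electronic energy at B3LYP-D3(BJ)/def2-SVP in the gas phase has come to 19.6 kcal/mol above the complex of the two partners; N7-C9 measures 2.14 Å (bond order 0.37), N1-C4 measures 1.97 Å (0.54).

The point at 49% of that stretch is not the path's end: its energy stands 42.1 kcal/mol above the minimum at the product end of the path. For the whole step, the calculation finds a reaction energy of -22.5 kcal/mol at B3LYP-D3(BJ)/def2-SVP in the gas phase, in electronic energy, between the minima at the two ends of the path.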